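The bonds to be made and broken are named by the atom labels of `O=c1o[cH:6][cH:7][cH:2][cH:1]1.O=C[C:5](Br)=[CH2:9]>>O=C[C@@:5]1(Br)[C@@H:6]2OC(=O)[C@@H:1]([CH:2]=[CH:7]2)[CH2:9]1`. As drawn, from left to right, this step is a Diels-Alder reaction of a 2-pyrone with an alkene. Two bonds form: C1-C9 and C6-C5. The drawing has no bond that breaks outright. C9-C5 drops to a single bond, C1-C2 drops to a single bond, C7-C6 drops to a single bond, and C2-C7 rises to a double bond. One reactant, `O=c1[cH:1][cH:2][cH:7][cH:6]o1`, is a six-membered cyclic ester whose four ring carbons C6, C7, C2 and C1 each carry one hydrogen and make up the diene. At the ends of that diene, C6 carries the ring oxygen and C1 the ring carbonyl carbon. The other reactant, `[CH2:9]=[C:5](Br)C=O`, is an alkene with a methylene end at C9, while C5 carries a bromine atom and an aldehyde group. The product, `O=C[C@:5]1(Br)[CH2:9][C@@H:1]2[CH:2]=[CH:7][C@H:6]1OC2=O`, is a single bridged bicyclic lactone. Its new six-membered carbon ring runs through C1, C9, C5, C6, C7 and C2, and the ester link spans this ring between the bridgeheads C1 and C6. C5 has become a carbon with four non-hydrogen neighbours, and the drawn product gives a defined configuration at C1, C5 and C6. Both reaction energies are differences between the separate, relaxed molecules of the two sides, product side less reactant side; in this class two molecules become one; everything here is at B3LYP-D3(BJ)/def2-SVP in the gas phase, the geometries and harmonic frequencies too. The electronic reaction energy of this step, -24.1 kcal/mol, becomes -20.0 kcal/mol with zero-point energy: the correction amounts to +4.1 kcal/mol. Joining two molecules into one turns part of their free motion into vibrations; each vibration holds zero-point energy even at absolute zero, and the product side carries more of that energy. Whatever the class, over 22,029 computed steps in which two molecules become one, the largest with 28 non-hydrogen atoms, the correction has a median of +4.5 kcal/mol, and four in five lie between +3.4 kcal/mol and +5.6 kcal/mol; where no class is known, add 4.5 kcal/mol to the electronic reaction energy and keep a margin of 1.1 kcal/mol. That count is mostly of cycloadditions, though, and a whole class of any kind can lie outside its margin. Within the class, over 317 counted steps, the correction has its median at +4.5 kcal/mol; +4.1 kcal/mol to +4.9 kcal/mol holds four of five; the step told here stands at the lower end of that range. The finer rule puts the reaction energy with zero-point energy of a further step of the class at its electronic reaction energy plus 4.5 kcal/mol, margin 0.4 kcal/mol, that range's farthest reach from its median; neither margin says how accurate a reaction energy is at this level: each measures the spread of the correction. This step by the coarser rule: -19.6 kcal/mol, against -20.0 kcal/mol from the calculation, a gap of 0.4 kcal/mol, inside that rule's margin of 1.1 kcal/mol. With the class's median instead, -24.1 kcal/mol plus 4.5 kcal/mol makes -19.6 kcal/mol, 0.4 kcal/mol away from the computed -20.0 kcal/mol, inside the class's margin of 0.4 kcal/mol; the two estimates are equally close.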